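Take nothing on trust except what the two drawings carry: the first reaction is `C[C:12]#[C:5][CH:8]=O>>C[CH:12]=[C:5]=[C:8]=O`, and the second reaction is `C=[C:9](C/[CH:6]=[CH:1]/N)[NH:11]N>>C=[C:9]1C[CH:6]1[CH:1](N)[NH:11]N`. Each arrow has one molecule on its left and one on its right, and a count of atoms comes out the same on both sides of each arrow.

Start with the first reaction and what goes in. It is a chain of four carbons ending in an oxygen: a methyl group on C12, a triple bond between C12 and C5, and an aldehyde group on C5 whose carbon is C8 and whose hydrogen is H8. One bond forms and one breaks: C12-H8 forms at the carbon that carries the methyl group, and C8-H8 breaks at the aldehyde carbon. H8 ends on C12, and C5 stands between its old carbon and its new one. Two further bonds change as drawn: C5-C8 rises to a double bond, and C12-C5, a triple bond on the left, drops to a double bond.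

Check the bond count at each carbon. C12 has the methyl group and three bonds to C5 on the left, and the methyl group, the former H8 and two bonds to C5 on the right. C5 has three bonds to C12 and one to C8 on the left, and two to each on the right. C8 has one bond to C5, two to the oxygen and one to H8 on the left, and two to C5 and two to the oxygen on the right. Every carbon has four in each drawing. The carbon-oxygen double bond stays in place, so C12, C5, C8 and the oxygen now stand in an unbroken row of three double bonds, with a ketene unit at the oxygen end. C12 bears a hydrogen where it bore none, and C8 bears none where it bore one. The methyl group comes through untouched. At the transition state C12, C5, C8 and H8 form a ring of four atoms.

The level is ωB97M-V/def2-TZVP on geometries from B3LYP-D3(BJ)/def2-SVP in the gas phase throughout; each barrier is counted from the minimum at the reactant end of the path. A frequency calculation at B3LYP-D3(BJ)/def2-SVP gives the zero-point and thermal terms; the temperature is 298.15 K. The barrier of the first reaction, kind by kind, in kcal/mol: 76.8 (electronic energy), 73.5 (with zero-point energy), 73.0 (enthalpy), 74.6 (free energy, harmonic, 1 atm), 74.1 (free energy, low modes after Grimme, 1 M).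

The second reaction takes in a molecule with three nitrogens and no oxygen. At its centre stands C9, which bears a terminal methylene group through a double bond, a hydrazine chain through N11, and a methylene bridge that leads on to C6. C6 is joined by a double bond, drawn trans, to C1, and C1 carries an amino group. Four bonds change: two form, one breaks and one drops to a single bond. N11-C9 breaks, so the hydrazine chain leaves C9, and N11-C1 forms, so the same chain arrives on C1 beside the amino group. C9-C6 forms and closes a ring of three carbons: C9, the methylene bridge and C6. C1-C6 drops to a single bond.

Run the same check. C9 trades N11 for C6 and keeps its four bonds. C6 has two bonds to C1, one to the bridge and one to its hydrogen on the left, and one each to C1, the bridge, its hydrogen and C9 on the right. C1 gives up one bond to C6 and takes one to N11, and ends with two nitrogens on it, the amino group and N11. The terminal methylene group keeps its double bond to C9, now outside the ring. Every hydrogen of the left-hand side sits on the same atom on the right. At the transition state C9, C6, C1 and N11 form a ring of four atoms.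

For the second reaction, in kcal/mol: 75.4 in electronic energy, 74.0 with zero-point energy, 73.0 as an enthalpy, 75.8 as a free energy (harmonic, 1 atm), 75.4 as a free energy (low modes after Grimme, 1 M).

Look again at each left-hand side: one molecule in the first reaction, one molecule in the second reaction. Moving the standard state from 1 atm to 1 M leaves both free-energy barriers as they are: in each reaction one species goes in and one saddle point comes out. Apart from the standard state, the last step moves the first reaction's barrier by about -0.6 and the second's by about -0.4 kcal/mol: the low modes' treatment after Grimme.

Back to the two drawings. Both reactions carry one atom or group along a short run of carbons: in the first reaction a lone hydrogen, in the second reaction a nitrogen with its hydrazine chain. Both molecules are neutral, and both keep their atoms from left to right. From there the drawings part. The first reaction ends as an open chain, and the second reaction ends with a ring of three carbons. Oxygen appears in the first reaction alone and nitrogen in the second reaction alone. The first drawing has four bonds to hydrogen on each side of its arrow, three of them in the methyl group; the second drawing has eleven on each side, on carbon and on nitrogen alike.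

With the open chain on one side and the three-carbon ring on the other, one or more of the bonds that form or break in the first reaction end at a hydrogen atom, in the second reaction none does; both start from one molecule and end as one; the two are paired because their electronic barriers lie within 5.0 kcal/mol, their heavy atoms within three, they share no molecule and are not of one class. In electronic energy the first reaction's barrier is the higher by 1.4 kcal/mol; in free energy (low modes after Grimme, 1 M) the second reaction's is, by 1.3 kcal/mol: the order has turned round. Zero-point energy gives -1.9, the step to enthalpy +0.5, the step to free energy -1.2 and the last step -0.1 kcal/mol to the first reaction's barrier less the second's: in sum -2.7 kcal/mol, from +1.4 kcal/mol in electronic energy to -1.3 kcal/mol in free energy (low modes after Grimme, 1 M); a plus raises the first reaction's barrier against the second's. The largest of the four parts is that of zero-point energy; in 74 of every 100 pairs of this kind (a hydrogen at the changing bonds in one reaction alone; both from one molecule to one) drawn as this one is, computed alike, in which one step leads at all, the same step leads. Zero-point energy shifts the first reaction's barrier by -3.3 and the second reaction's by -1.4 kcal/mol; 1.9 kcal/mol lies between the two steps, and the lower one is the first reaction's.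

The bond C8-H8 sits in the aldehyde group, at the end of the chain opposite the methyl group. In the calculation, above 2,500 cm-1 the first reaction has four modes in the reactant and three at the saddle point, the second eleven and eleven; in both the first count equals the number of bonds to hydrogen atoms; in the first reaction one bond to hydrogen breaks, C8-H8, and one such mode is missing at the saddle point; in the second reaction none breaks and none is missing. Stretches of the bonds to hydrogen counted on the drawings stand on one side and everything else on the other: of the two zero-point steps the modes above 2,500 cm-1 give -4.1 in the first reaction and -0.8 kcal/mol in the second, 3.3 kcal/mol apart, the lower in the first reaction; all other modes together give +0.8 in the first and -0.6 kcal/mol in the second. For this pair, a hydrogen shift drawn beside a nitrogen shift, the zero-point step is the lower where a hydrogen is among the atoms whose bonds form or break, as in 79 of 100 pairs of this kind; here every pair of the kind is counted, whichever step leads, and only the two zero-point steps are compared. Stretches of bonds to hydrogen make up the modes above 2,500 cm-1; the first reaction's saddle point has one such stretch fewer than the reactant, that of the bond to hydrogen that breaks, and that stretch's zero-point energy comes off the barrier; of the 3.3 kcal/mol that the modes above 2,500 cm-1 put between the two zero-point steps, all other modes together take back 1.4 kcal/mol.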